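Look at the groups around the reacting atoms in this drawing: `CCS[C@@H]1C[C@H:8]2[C:5](C(=O)OC)=[CH:6][C@@H:2]1[C:7](=O)[O:3]2>>CCS[C@@H]1C[CH:8]=[C:5](C(=O)OC)[CH:6]=[CH:2]1.O=[C:7]=[O:3]`. The step drawn here, read from left to right, is a retro-Diels-Alder loss of carbon dioxide from the bicyclic adduct of a 2-pyrone and an alkene. What sits at those atoms? C5 bears a methyl ester group and no hydrogen, and it shares a carbon-carbon double bond with C6, which bears one hydrogen. C8 bears one hydrogen and is bonded to C5, to O3 and to a ring methylene. C2 bears one hydrogen and is bonded to C6, to C7 and to the ring carbon that carries the ethylthio group. C7 is a carbonyl carbon, singly bonded to O3.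

What is the molecule on the left, then? You have a bicyclic lactone: a six-membered carbon ring that contains C2 and C8, spanned by a two-atom bridge made of C7 and O3. And on the right? You have two separate molecules. One is `CCS[C@H]1[CH:2]=[CH:6][C:5](C(=O)OC)=[CH:8]C1`, a cyclohexadiene with its ester group on C5. The other is `O=[C:7]=[O:3]`, carbon dioxide, built from C7, O3 and the carbonyl oxygen of C7.

Which bonds are gone? C2-C7 breaks, and C8-O3 breaks. Which are new? No two atoms that were apart become bonded here; the change lies in bond orders. In the carbon ring, C5-C8 rises to a double bond, C2-C6 rises to a double bond, and C6-C5 drops to a single bond. In carbon dioxide, O3-C7 rises to a double bond.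

By reaction energy is meant the difference between the separate, relaxed molecules of the two sides; the comparison is of electronic energies in the gas phase; the geometries come from B3LYP-D3(BJ)/def2-SVP and stay the same at both levels. From M06-2X/def2-TZVP to ωB97M-V/def2-TZVP this step's reaction energy goes from -5.5 kcal/mol to -3.7 kcal/mol; that is a shift of +1.8 kcal/mol. Over 384 counted steps of this class, the shift has a median of +1.8 kcal/mol, eight of ten from +1.4 kcal/mol to +2.4 kcal/mol; among those counted, this step lies inside that span. Given a further step of the class, the class's rule gives its reaction energy at ωB97M-V/def2-TZVP as the one at M06-2X/def2-TZVP plus 1.8 kcal/mol, with a margin of 0.6 kcal/mol (how far the span above reaches from its median); the margin is on the shift between the two levels alone, not on how accurate either level is. Worked on this step, -5.5 kcal/mol plus 1.8 kcal/mol makes -3.7 kcal/mol: the value at ωB97M-V/def2-TZVP, to the tenth.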